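`[H]/[C-:3]=[N+:10](\N)C(=C)C.[CH4:8]>>C=C(C)[N:10](N)[CH2:3][CH3:8]` is the first reaction, and four of its atoms are named here. C3 is a carbon with one hydrogen and a formal negative charge, drawn with a double bond to N10. N10 is a nitrogen with a formal positive charge. Besides C3 it bears an amino group and an isopropenyl group, that is, a carbon holding a methyl group and a terminal methylene end. Both atoms belong to `[H]/[C-:3]=[N+:10](\N)C(=C)C`. The partner is methane, `[CH4:8]`: C8 is its carbon and H8 is one of its four hydrogens.

What has to happen can be read off the two sides of the drawing. C8-H8 breaks. C3-H8 forms and C3-C8 forms. Both fragments of methane, the hydrogen and the methyl group, end up on one and the same carbon, and in plain words the charged carbon inserts into a bond of methane. C3-N10 drops to a single bond, and the formal charges on these two atoms are gone on the product side. The product is `C=C(C)[N:10](N)[CH2:3][CH3:8]`. Its nitrogen still carries the amino group and the isopropenyl group, both untouched. What is new is an ethyl group on that nitrogen, with C3 as its methylene carbon and C8 as its methyl carbon. Three of the four named atoms, C3, H8 and C8, form a ring at the saddle point, and N10 stands outside it.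

`[CH:6]#[CH:11].[N-:13]=[N+:7]=[O:9]>>[n:13]1[cH:6][cH:11][o:9][n:7]1` is the second reaction. C6 and C11 are the two carbons of acetylene, each with one hydrogen, joined by a triple bond. N13, N7 and O9 are the three atoms of nitrous oxide, drawn as a chain. N13 is the terminal nitrogen with a formal negative charge, N7 is the central nitrogen with a formal positive charge, and O9 is the terminal oxygen. N7 is drawn with a double bond on either side. C6-N13 forms and C11-O9 forms. Each end of the chain is tied to one carbon of the alkyne, and a ring closes. The product is `[n:13]1[cH:6][cH:11][o:9][n:7]1`. It is a five-membered ring of two carbons, two nitrogens and one oxygen, drawn free of formal charges. The carbon-carbon link of the alkyne and the two links of the chain remain as sides of that ring, and the two hydrogens stay on their carbons. At the saddle point the five named atoms form a ring of five atoms.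

Some things are alike in the drawings. Each reaction brings a small neutral molecule to a partner drawn with a plus and a minus charge on neighbouring atoms. In each, two bonds form, and the drawn charges have vanished at the end. Other things differ. In the insertion both new bonds go to a single carbon, one bond of methane breaks, and the product is an open chain with bystander groups. In the ring closure the new bonds go to two different carbons, every atom of both partners ends up in or on the ring, and the drawing shows a ring where there was none. Reading the two drawings side by side, in the first reaction a hydrogen is among the atoms whose bonds form or break, in the second reaction none is; both start from two molecules and end as one.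

Each barrier is counted from the separated molecules; all stand at ωB97M-V/def2-TZVP on geometries from B3LYP-D3(BJ)/def2-SVP in the gas phase. A frequency calculation at B3LYP-D3(BJ)/def2-SVP gives the zero-point and thermal terms; the temperature is 298.15 K.

The first reaction's barrier in kcal/mol: electronic energy 28.2; with zero-point energy 27.9; enthalpy 27.3; free energy (harmonic, 1 atm) 36.4; free energy (low modes after Grimme, 1 M) 34.8. For the second reaction, in kcal/mol: 28.0 in electronic energy, 29.0 with zero-point energy, 27.8 as an enthalpy, 37.2 as a free energy (harmonic, 1 atm), 35.3 as a free energy (low modes after Grimme, 1 M).

Moving the standard state from 1 atm to 1 M lowers both free-energy barriers by 1.9 kcal/mol at 298.15 K (RT ln 24.46): in each reaction two molecules become one saddle point. Apart from the standard state, the last step moves the first reaction's barrier by about +0.4 and the second's by about 0.0 kcal/mol: the low modes' treatment after Grimme.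

For the methane insertion and the ring closure, zero-point energy shifts the first reaction's barrier by -0.3 and the second reaction's by +1.0 kcal/mol; 1.3 kcal/mol lies between the two steps, and the lower one is the first reaction's. Counting bonds to hydrogen off the drawings gives eight on the charged partner, four on methane and two on acetylene; above 2,500 cm-1 the first reaction has twelve modes in the two separate molecules and eleven at the saddle point, the second two and two; in both the first count equals the number of bonds to hydrogen atoms. C8-H8 is the bond to hydrogen that breaks while C3-H8 forms, and the modes above 2,500 cm-1 move the first reaction's barrier by -4.3 and the second's by -0.1 kcal/mol: the first reaction's part is the lower by 4.2 kcal/mol; all other modes together move the first's by +4.0 and the second's by +1.1 kcal/mol. In the calculation, the zero-point step is the lower where a hydrogen is among the atoms whose bonds form or break, as in 72 of 100 pairs of this kind. Set beside its own family of reactions, -0.3 kcal/mol is the first reaction's zero-point step; the 275 reactions from two molecules, where a hydrogen goes from carbon to carbon, have a median of -0.4, with the first tenth at -1.3 and the last at +0.4 kcal/mol: it lies between the two tenths. The ring closure has a family too: the second reaction's zero-point step, +1.0 kcal/mol, lies between the first and the last tenth of the 528 reactions from two molecules with no hydrogen among the atoms whose bonds form or break: median +1.4, first and last tenth +0.3 and +2.2 kcal/mol. Finally, insertion against ring closure: counted as the first reaction's barrier less the second's, the gap is +0.2 kcal/mol in electronic energy and -0.5 kcal/mol in free energy (low modes after Grimme, 1 M): it has moved by no more than 1.0 kcal/mol.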